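Student: What happens, bond by bond, in this reaction: `CC(C)[C:8]#[CH:9].C[S:6][OH:2]>>CC(C)[C:8](=[CH2:9])[S@@:6](C)=[O:2]`?

Tutor: Let us begin with the drawing. C8 carries an isopropyl group, C9 carries one hydrogen, and a triple bond joins the two carbons. In the other molecule, S6 carries a methyl group and O2, and O2 carries H2. Partner A is `[CH:9]#[C:8]C(C)C`, which bears C8 and C9, and partner B is `C[S:6][OH:2]`, which bears O2, H2 and S6. Now look to the right of the arrow. C8 holds the sulfur, C9 holds the former H2 beside its own hydrogen, S6 keeps its methyl group and is doubly bonded to O2, and C9-C8 is drawn as a double bond. So C9-H2 forms, C8-S6 forms and O2-H2 breaks, all in the same step.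

The step drawn here, read from left to right, is a syn addition of a sulfenic acid to an alkyne over five centres, giving the vinyl sulfoxide.

That leaves several open questions. How long are the three bonds at the saddle point? Does H2 leave O2 and reach C9 in one motion, or one after the other? Which partner gives up electrons? How high is the climb, and where does the step end?

Take the lengths to begin with. H2 sits on O2 at the outset, with O2-H2 at 0.98 Å at the reactant end of the path. In the product, the two new bonds have C9-H2 at 1.10 Å at the product end of the path and C8-S6 at 1.84 Å. Between these ends, the optimised saddle point has 1.45 Å for C9-H2 and 2.39 Å for C8-S6 and 1.16 Å for O2-H2 at the transition state.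

How far has each bond travelled by then? The charges are IAO charges and the bond orders are of Wiberg's kind, in the IAO basis, at B3LYP-D3(BJ)/def2-SVP. On average the three forming and breaking bonds stand at 40% of their change in bond order at the transition state, and the saddle point is central. At the transition state, O2-H2 and C9-H2 are about equally far along, and along the path O2-H2 and C9-H2 change together. The bond order of C9-H2 at the transition state, 0.36, and that of C8-S6, 0.37, are about the same. Along the path the bonds change in one stage.

Next, the electrons. Partner B has given up 0.14 e of charge at the transition state, and partner A has taken up 0.14 e of charge at the transition state. Inside partner B, the atom to watch is S6, with 0.32 e on S6 at the reactant end of the path and 0.60 e on S6 at the transition state.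

Now for the energy. Here the level is ωB97M-V/def2-TZVP//B3LYP-D3(BJ)/def2-SVP in the gas phase, energies are told in electronic energy and a barrier is measured from the complex of the two partners, save where something else is named. The calculation gives a barrier of 19.4 kcal/mol at ωB97M-V/def2-TZVP//B3LYP-D3(BJ)/def2-SVP in the gas phase, in electronic energy, above the complex of the two partners. And where does the step end? It closes with a -23.3 kcal/mol reaction energy at ωB97M-V/def2-TZVP//B3LYP-D3(BJ)/def2-SVP in the gas phase, in electronic energy, between the minima at the two ends of the path.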